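`COC(OC)/[N:9]=[CH:5]/[O:7][C:2](C)=O`

One group differs, and nothing else does. On N9, `COC(/N=C/OC(C)=O)OC` carries dimethoxymethyl and `CC(=O)O/C=N/C(C)C` carries isopropyl.

I write out the step for the dimethoxymethyl member: `COC(OC)/[N:9]=[CH:5]/[O:7][C:2](C)=O>>COC(OC)[N:9]([CH:5]=[O:7])[C:2](C)=O`. I read the labels with care. C2 is the carbonyl carbon of the acetyl group, and it starts on O7. In the product it sits on N9. So N9-C2 forms and O7-C2 breaks. C5 stays bonded to both O7 and N9. C5-N9 drops to a single bond. C5-O7 rises to a double bond. The isopropyl member is drawn the same way: `CC(C)/[N:9]=[CH:5]/[O:7][C:2](C)=O>>CC(C)[N:9]([C:2](C)=O)[CH:5]=[O:7]`.

Now I place the change. The varied group sits directly on N9. N9 is an atom that gains a bond. The varied group is bonded to neither O7 nor C2 in the reactant.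

I write down what is open. How high is the barrier with each group? What happens at N9-C2, the bond on the changed atom? What happens at O7-C2, the bond that goes? Where does each step end?

I fix my terms now. Unless something else is named, an energy here is an electronic energy at ωB97M-V/def2-TZVP on geometries from B3LYP-D3(BJ)/def2-SVP in the gas phase, and a barrier is counted from the reactant at its lowest located minimum. With that settled, I put the two groups side by side. Going from the isopropyl member to the dimethoxymethyl member lowers the barrier in electronic energy above the reactant at its lowest located minimum at ωB97M-V/def2-TZVP//B3LYP-D3(BJ)/def2-SVP in the gas phase by 1.9 kcal/mol, from 25.5 kcal/mol to 23.6 kcal/mol.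

Next I stand at each transition state. I need a measure for the bonds. By bond order is meant the Wiberg bond order in the IAO basis, at B3LYP-D3(BJ)/def2-SVP. I take N9-C2 and then O7-C2, and then I ask how evenly the two bonds change. The two members are about the same in the N9-C2 distance, the O7-C2 distance, the mean share of their change in bond order that the two forming and breaking bonds have made and the synchronicity, all at the transition state.

I locate each saddle point on its path. The transition state is central in both members.

That leaves the far end of the path. Where does each product lie relative to its reactant? The reaction energy in electronic energy between the separate, relaxed molecules of the two sides at ωB97M-V/def2-TZVP//B3LYP-D3(BJ)/def2-SVP in the gas phase for the isopropyl member, -13.5 kcal/mol, and that for the dimethoxymethyl member, -14.2 kcal/mol, are about the same.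

I come back to the barrier one more time. The barrier in electronic energy above the reactant at its lowest located minimum at B3LYP-D3(BJ)/def2-SVP in the gas phase for the isopropyl member, 23.5 kcal/mol, is higher than that for the dimethoxymethyl member, 21.5 kcal/mol.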